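What has to happen to the atoms in `COC(=O)O[C@@H:4](C)[C:5](=O)[CH:9]=[N+:2]=[N-:8]>>COC(=O)O[C@@H:4](C)[CH:9]=[C:5]=O.[N:2]#[N:8]`, and what margin do I keep on a further step of the same class?

C4-C9 forms, C4-C5 breaks and C9-N2 breaks. The step drawn here, read from left to right, is a Wolff rearrangement. Let us take the left side slowly. The one reactant is a diazo ketone: C5 is a carbonyl carbon, bonded to C4 on one side and to C9 on the other. C9 carries one hydrogen and is doubly bonded to N2, which bears the formal positive charge. N2 is in turn doubly bonded to the end atom N8, which bears the formal negative charge. C4 carries one hydrogen, a methyl group and the oxygen of a methyl carbonate group, and it is drawn as a stereocentre. On the right side stand two molecules. One is a ketene: C9 stands between C4 and C5, C5-C9 rises to a double bond, and C5 is doubly bonded to its oxygen. The other is dinitrogen, in which N2-N8 rises to a triple bond and neither atom bears a formal charge.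

Each reaction energy is taken between the separate, relaxed molecules of the two sides; the geometries come from B3LYP-D3(BJ)/def2-SVP and stay the same at both levels; electronic energies in the gas phase are used throughout. For this step the calculation gives a reaction energy of -22.8 kcal/mol at B3LYP-D3(BJ)/def2-SVP and of -29.2 kcal/mol at B3LYP-D3(BJ)/def2-TZVP: the reaction energy shifts by -6.4 kcal/mol. In this class, with 110 steps counted, the same change of level shifts the reaction energy by -5.9 kcal/mol in the median, by -6.4 kcal/mol to -5.3 kcal/mol in eight of ten; among those counted, this step lies at the lower end of that span. With a further step of this class in hand, the reaction energy at B3LYP-D3(BJ)/def2-TZVP is estimated as the one at B3LYP-D3(BJ)/def2-SVP less 5.9 kcal/mol, usually to within 0.6 kcal/mol, as far as that span reaches from the median; the margin tells how well the one level can stand in for the other in this class, not how accurate either is. Worked on this step, -22.8 kcal/mol less 5.9 kcal/mol makes -28.7 kcal/mol; the calculation at B3LYP-D3(BJ)/def2-TZVP has -29.2 kcal/mol, a gap of 0.5 kcal/mol, inside the margin.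

How often such an estimate holds was counted on some computed cases of the class; for further cases it may hold less often.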